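`CC(=O)[C:5](=[CH2:6])[CH2:4][CH2:2][CH3:3]`

I start with the ring. Six atoms carry every change: H3, C3, C2, C4, C5, C6. At the saddle point they close into a ring of six reacting atoms.

The reactant is `C=C(CCC)C(C)=O`, with labels `CC(=O)[C:5](=[CH2:6])[CH2:4][CH2:2][CH3:3]`. C5 bears the acetyl group and the methylene end C6. From C5 the propyl chain runs through C4 and C2 to C3, and H3 is one of the hydrogens on C3.

Now I walk round the ring. C6-H3 forms. H3-C3 breaks. C4-C2 breaks. C2-C3 rises to a double bond, and these two carbons leave as `C=C`. C5-C4 rises to a double bond. C6-C5 drops to a single bond. What stays is `[CH2:4]=[C:5]([CH3:6])C(C)=O`: C6 is now a methyl group and C4 is the new methylene end. One bond forms, two bonds break.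

The saddle point and the minima on both sides were optimised at B3LYP-D3(BJ)/def2-SVP. The other levels are single points on those geometries.

What is open? How high is the barrier? What does each of the other levels do to it? What does the step cost from end to end?

I need a convention before any energy: energies are given in electronic energy at B3LYP-D3(BJ)/def2-SVP in the gas phase, unless something else is named, and a barrier is counted from the minimum at the reactant end of the path.

Shifts come ahead of the barriers. For one of the triple-zeta levels, going from B3LYP-D3(BJ)/def2-SVP to M06-2X/def2-TZVP//B3LYP-D3(BJ)/def2-SVP, in electronic energy in the gas phase, raises the barrier, counted from the minimum at the reactant end of the path, by 4.4 kcal/mol. For the other, going from B3LYP-D3(BJ)/def2-SVP to ωB97M-V/def2-TZVP//B3LYP-D3(BJ)/def2-SVP, in electronic energy in the gas phase, raises the barrier, counted from the minimum at the reactant end of the path, by 6.0 kcal/mol.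

Now the barriers themselves, level by level: with the saddle point and the minima on both sides kept as optimised at B3LYP-D3(BJ)/def2-SVP, the barrier in electronic energy above the minimum at the reactant end of the path in the gas phase comes to 53.5 kcal/mol at B3LYP-D3(BJ)/def2-SVP, 54.5 kcal/mol at B3LYP/def2-SVP, 57.9 kcal/mol at M06-2X/def2-TZVP and 59.4 kcal/mol at ωB97M-V/def2-TZVP.

The reaction energies get their own turn. The geometry's own level yields a reaction energy in electronic energy between the minima at the two ends of the path at B3LYP-D3(BJ)/def2-SVP in the gas phase that comes to 26.0 kcal/mol. With the dispersion term left off I find a reaction energy in electronic energy between the minima at the two ends of the path at B3LYP/def2-SVP//B3LYP-D3(BJ)/def2-SVP in the gas phase that comes to 25.2 kcal/mol. Next in line stands a reaction energy in electronic energy between the minima at the two ends of the path at M06-2X/def2-TZVP//B3LYP-D3(BJ)/def2-SVP in the gas phase that comes to 25.4 kcal/mol. The final single point comes with a reaction energy in electronic energy between the minima at the two ends of the path at ωB97M-V/def2-TZVP//B3LYP-D3(BJ)/def2-SVP in the gas phase that comes to 25.3 kcal/mol.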